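What happens to the barrier of this step between two kinds of calculation, and what do I allow for on a next step of its class?

Let us start with what sits on the reacting atoms in the reaction as drawn: `CO[C:2]#[CH:4].c1ccc2c(c1)O[BH:6]O2>>CO[C:2](=[CH2:4])[B:6]1Oc2ccccc2O1`. The step drawn here, read from left to right, is a hydroboration of an alkyne by a free monomeric borane, boron and hydrogen adding to one side over four centres. The alkyne `[CH:4]#[C:2]OC` has two carbons joined by the triple bond C2-C4. C2 carries a methoxy group through its oxygen, and C4 is the terminal carbon, with one hydrogen of its own. The borane `[BH:6]1Oc2ccccc2O1` is catecholborane. Its five-membered ring holds boron, two oxygens and two neighbouring carbons of a benzene ring. B6 carries those two ring oxygens and one hydrogen, H6. Two bonds form and one breaks: B6-H6 breaks, C2-B6 forms and C4-H6 forms. C2-C4, drawn triple in the alkyne, is drawn double in the product `[CH2:4]=[C:2](OC)[B:6]1Oc2ccccc2O1`. There C2 bears the methoxy oxygen, B6 and the double bond to C4; C4 is a methylene end bearing the former H6 and its original hydrogen.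

Geometries from B3LYP-D3(BJ)/def2-SVP; on them electronic energies in the gas phase, barriers from the separated molecules. 25.0 kcal/mol at B3LYP-D3(BJ)/def2-SVP, 30.7 kcal/mol at B3LYP-D3(BJ)/def2-TZVP: this step's barrier moves by +5.7 kcal/mol between the two. The class's own record, 67 steps computed alike: a median move of +4.1 kcal/mol, eight of ten from +3.5 kcal/mol to +5.6 kcal/mol: this step lies over the upper end of that span. A next step of this class computed alike: its barrier at B3LYP-D3(BJ)/def2-SVP plus the class's median, give or take 1.5 kcal/mol, is what to expect at B3LYP-D3(BJ)/def2-TZVP: it held in eight of ten or more of these steps. Taken as it is, this step's barrier at B3LYP-D3(BJ)/def2-SVP misses the one at B3LYP-D3(BJ)/def2-TZVP by 5.7 kcal/mol; adding the median gives 29.1 kcal/mol and leaves 1.6 kcal/mol: outside the allowance. The 67 steps counted include this step.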